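The reaction as drawn is `c1ccc([C:1]#[N+:5][S-:6])cc1.C1CC1[C:2]#[CH:9]>>c1ccc(-[c:1]2[n:5][s:6][cH:9][c:2]2C2CC2)cc1`. In the left-hand molecule a phenyl group sits on C1, C1 is joined by a triple bond to N5, and N5 carries S6 at the end of the chain; the drawing places a formal positive charge on N5 and a formal negative charge on S6. In the partner a cyclopropyl group sits on C2, and C9, the other carbon of its triple bond, bears one hydrogen. Two bonds form, C1-C2 and S6-C9, so a five-membered ring closes that holds C1, N5, S6, C9 and C2. The phenyl group stays on C1 and the cyclopropyl group stays on C2, which makes these two groups neighbours on the ring. C1-N5 and C2-C9, each drawn triple on the left, stand as ring bonds on the right. As drawn, from left to right, this step is a 1,3-dipolar cycloaddition of a nitrile sulfide to an alkyne.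

How high is the saddle point between these two molecules, how much energy separates the two sides, and how far do those numbers differ from level to level? The saddle point and the minima on both sides were optimised at B3LYP-D3(BJ)/def2-SVP in the gas phase, and every other level named below is a single point on those geometries. Unless something else is named, barriers are counted from the separated molecules and given in electronic energy, in the gas phase, at B3LYP-D3(BJ)/def2-SVP. For the optimised structures the calculation gives a barrier of 8.8 kcal/mol in electronic energy above the separated molecules at B3LYP-D3(BJ)/def2-SVP in the gas phase. The two sides of the step stand apart by a -77.5 kcal/mol reaction energy in electronic energy between the separate, relaxed molecules of the two sides at B3LYP-D3(BJ)/def2-SVP in the gas phase.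

What of PBE0-D3(BJ)/def2-TZVP? The saddle point there comes out with a barrier of 10.1 kcal/mol in electronic energy above the separated molecules at PBE0-D3(BJ)/def2-TZVP//B3LYP-D3(BJ)/def2-SVP in the gas phase. For the two sides the same single points yield a -87.2 kcal/mol reaction energy in electronic energy between the separate, relaxed molecules of the two sides at PBE0-D3(BJ)/def2-TZVP//B3LYP-D3(BJ)/def2-SVP in the gas phase. Set against B3LYP-D3(BJ)/def2-SVP, PBE0-D3(BJ)/def2-TZVP//B3LYP-D3(BJ)/def2-SVP raises the barrier, counted from the separated molecules, by 1.3 kcal/mol; both barriers are in electronic energy in the gas phase.

And M06-2X/6-311+G(d,p)? This step then has a barrier of 13.3 kcal/mol in electronic energy above the separated molecules at M06-2X/6-311+G(d,p)//B3LYP-D3(BJ)/def2-SVP in the gas phase. Its two sides are separated by a -76.6 kcal/mol reaction energy in electronic energy between the separate, relaxed molecules of the two sides at M06-2X/6-311+G(d,p)//B3LYP-D3(BJ)/def2-SVP in the gas phase. Set against B3LYP-D3(BJ)/def2-SVP, M06-2X/6-311+G(d,p)//B3LYP-D3(BJ)/def2-SVP raises the barrier, counted from the separated molecules, by 4.5 kcal/mol; both barriers are in electronic energy in the gas phase.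

Two names remain, ωB97X-D/def2-SVP and ωB97M-V/def2-TZVP, taken in that order. The calculation assigns the step a barrier of 11.8 kcal/mol in electronic energy above the separated molecules at ωB97X-D/def2-SVP//B3LYP-D3(BJ)/def2-SVP in the gas phase. Between the two sides stands a -84.9 kcal/mol reaction energy in electronic energy between the separate, relaxed molecules of the two sides at ωB97X-D/def2-SVP//B3LYP-D3(BJ)/def2-SVP in the gas phase. Set against B3LYP-D3(BJ)/def2-SVP, ωB97X-D/def2-SVP//B3LYP-D3(BJ)/def2-SVP raises the barrier, counted from the separated molecules, by 3.0 kcal/mol; both barriers are in electronic energy in the gas phase. The remaining single points place the saddle point at a barrier of 12.2 kcal/mol in electronic energy above the separated molecules at ωB97M-V/def2-TZVP//B3LYP-D3(BJ)/def2-SVP in the gas phase. The step as a whole comes with a -84.6 kcal/mol reaction energy in electronic energy between the separate, relaxed molecules of the two sides at ωB97M-V/def2-TZVP//B3LYP-D3(BJ)/def2-SVP in the gas phase. Set against B3LYP-D3(BJ)/def2-SVP, ωB97M-V/def2-TZVP//B3LYP-D3(BJ)/def2-SVP raises the barrier, counted from the separated molecules, by 3.4 kcal/mol; both barriers are in electronic energy in the gas phase.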